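Notes to self, reading the drawing. In `[CH:3]#[N+:4][CH2-:1]` the reacting ends are C1, a methylene carbon with the formal negative charge, and C3, a terminal carbon with one hydrogen; N4 stands between them with the formal positive charge. In `C/[N:2]=[CH:9]/CCC#N` the reacting pair is N2, which carries a methyl group, and C9, which carries one hydrogen and a chain of two methylene groups ending in the cyano group. The other side is `C[N:2]1[CH2:1][N:4]=[CH:3][C@@H:9]1CCC#N`. As drawn, from left to right, this step is a 1,3-dipolar cycloaddition of a nitrile ylide to an imine.

The product is a neutral five-membered ring with three carbons and two nitrogens in it. Ring order: N2, C1, N4, C3, C9. C3-C9 is a new bond, joining the terminal carbon of the ylide to the imine carbon. C1-N2 is the other new bond, joining the methylene end to the imine nitrogen. No pair of atoms bonded on the left stands unbonded on the right. C9-N2 drops to a single bond. The triple bond of the ylide appears as a double bond in the ring. The formal charges on C1 and N4 are gone. C1 is now a methylene group between two nitrogens, and N2 carries three carbons. C9 is a stereocentre in the product, bearing one hydrogen, the chain, N2 and C3, and the drawing gives it one definite configuration.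

All energies are electronic energies in the gas phase; the two levels differ in how the energy is computed, not in the structures: the geometries are those of B3LYP-D3(BJ)/def2-SVP; each reaction energy is taken between the separate, relaxed molecules of the two sides. This step's reaction energy is -53.2 kcal/mol at B3LYP/def2-SVP and -60.3 kcal/mol at B3LYP-D3(BJ)/def2-SVP, a shift of -7.1 kcal/mol. Within the class, over 45 counted steps, the median shift is -6.8 kcal/mol and eight of ten fall between -8.8 kcal/mol and -5.6 kcal/mol; this step, one of those counted, lies inside that span. For a further step in this class, the class's rule gives that step's reaction energy at B3LYP-D3(BJ)/def2-SVP as the one at B3LYP/def2-SVP less 6.8 kcal/mol; 2.0 kcal/mol is the margin, that span's farthest reach from its median; such a margin covers the move from one level to the other and says nothing of the error left at the second. This step by the rule: -53.2 kcal/mol less 6.8 kcal/mol comes to -60.0 kcal/mol; at B3LYP-D3(BJ)/def2-SVP the calculation gives -60.3 kcal/mol; the two values lie 0.3 kcal/mol apart, inside the margin.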